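At the reactant end of the path, before any bond has started to change, the molecule is the ring on the left of this reaction: `C[Si](C)(C)C[C:7]1=[CH:1][C@H:6](C)[N:4]=[N:3][CH2:8]1>>C[Si](C)(C)C[C:7](/[CH:1]=[CH:6]/C)=[CH2:8].[N:3]#[N:4]`.

The step drawn here, read from left to right, is a retro-Diels-Alder loss of dinitrogen from a 3,6-dihydropyridazine to a diene.

The reactant `C[Si](C)(C)C[C:7]1=[CH:1][C@H:6](C)[N:4]=[N:3][CH2:8]1` is a six-membered ring of four carbon atoms and two nitrogen atoms. Going round it, N3 is doubly bonded to N4, N4 is singly bonded to C6, C6 is singly bonded to C1, C1 is doubly bonded to C7, C7 is singly bonded to C8, and C8 closes the ring back to N3. The ring thus holds two double bonds, N3-N4 and C1-C7, with one saturated carbon, C6 or C8, between them on either side.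

C6 carries a methyl group and one hydrogen and is a stereocentre as drawn. C8 is a methylene carbon with two hydrogens. C1 bears one hydrogen. C7 bears no hydrogen; its substituent is a trimethylsilylmethyl group, a methylene carbon joined to a silicon atom that holds three methyl groups. That silicon atom stands two bonds away from C7.

Two bonds break: C6-N4 and C8-N3, the two ring bonds that tie the nitrogen pair to carbon. With both broken, N3 and N4 leave as dinitrogen `[N:3]#[N:4]`, and N3-N4 rises to a triple bond. The four carbons C8, C7, C1 and C6 stay bonded in a row. Along that row the bond orders change: C6-C1 rises to a double bond, C7-C8 rises to a double bond, and C1-C7 drops to a single bond. No bond forms between atoms that were apart in the reactant.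

The product `[CH2:8]=[C:7](/[CH:1]=[CH:6]/C)C[Si](C)(C)C` is the diene. C8 is now its methylene end, C7 carries the trimethylsilylmethyl group, and C6 carries the methyl group. The stereocentre at C6 is gone in the diene, and the double bond between C1 and C6 is drawn with the methyl group trans to C7. The trimethylsilylmethyl group and the methyl group appear intact on both sides of the reaction as drawn.

At B3LYP-D3(BJ)/def2-SVP in the gas phase: electronic energies, counted from the minimum at the reactant end of the path; a bond's progress is the share made of its change in Wiberg bond order between the path's two ends.

9.4 kcal/mol is the barrier, -30.4 kcal/mol the reaction energy.

At the saddle point C6-N4 measures 1.85 Å (bond order 0.56) and C8-N3 measures 1.81 Å (bond order 0.61).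

There the two breaking bonds have come 38% of their way on the mean; in its class, 274 steps computed alike, the median is 38% and eight of ten lie between 35% and 41%: this step lies inside that span.

Up to a reaction energy of -31.5 kcal/mol, their median, these steps make up the more downhill half, with saddle points at a median of 38%; the other half at 39%: within a point of each other: in this class the two halves do not part; this step is of the less downhill half.

Its class beside two others computed alike, in the order of their median reaction energies; each gives that median and the median of how far the bonds have come at the saddle points: this step's class, 274 steps: -31.5 kcal/mol, 38%; a 4 pi electrocyclic ring closure of a pentadienyl cation, 43 steps: -19.5 kcal/mol, 29%; an electrocyclic ring opening of a cyclobutenone to a vinylketene, 632 steps: -1.5 kcal/mol, 59%.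

In this step's class the bonds have come within 3 points of the class's median in eight of ten or more of the steps: so much to allow for on a next step of the class.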